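Begin at the reactant end of the path, before any bond has started to change: there are two intact molecules here, and nothing yet joins them. Written out with its labelled atoms, the reaction runs `COC(=O)[C:6](C)=[N+:5]=[N-:7].C[C:9]#[C:1]Br>>COC(=O)[C@:6]1(C)[N:5]=[N:7][C:1](Br)=[C:9]1C`. As drawn, from left to right, this step is a 1,3-dipolar cycloaddition of a diazo compound to an alkyne.

The diazo compound holds a chain of three reacting atoms, C6, N5 and N7, linked in that order. N5, in the middle, carries a positive formal charge, and N7, at the end, carries a negative one. Double bonds are drawn along the whole chain. C6 bears two groups beyond N5: a methyl group and a methyl ester group, whose carbonyl carbon is bonded directly to C6. In the alkyne, a triple bond joins C9 and C1. C9 carries a methyl group and C1 carries a bromine atom.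

Two bonds form between the molecules, both in the same step. C6-C9 forms, joining the substituted carbon of the diazo compound to the methyl-bearing carbon of the alkyne. N7-C1 forms, joining the end nitrogen to the bromine-bearing carbon. C6-N5 drops to a single bond, and C9-C1 drops to a double bond. The two nitrogen atoms are drawn with a double bond between them at both ends of the step, and their formal charges are gone in the product.

The product is a ring of five atoms, with C6, N5, N7, C1 and C9 in that order around it. C1 keeps its bromine atom and C9 its methyl group, and these two carbons now share the ring's carbon-carbon double bond. C6 has become a ring carbon with four different neighbours: N5, C9, the methyl group and the ester group. The product is drawn as one stereoisomer, with this centre specified.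

At the saddle point the reacting atoms form a ring of five atoms, and the ester's carbonyl group there is s-trans to the C6-N5 bond. The path from that point runs down to the two molecules on one side and to the product on the other.

At B3LYP-D3(BJ)/def2-SVP in the gas phase: electronic energies, counted from the complex of the two partners; a bond's progress is the share made of its change in Wiberg bond order between the path's two ends. The step has a barrier of 22.8 kcal/mol and a reaction energy of -41.5 kcal/mol. The saddle point in numbers: C6-C9 2.34 Å (bond order 0.25) and N7-C1 2.22 Å (bond order 0.28). 26%: so far, on the mean, the two forming bonds have come at the saddle point; over 233 steps of the class, computed alike, the median is 27%, and the middle eight tenths run from 23% to 30%: this step lies inside that span. Of these steps the half with a reaction energy of -44.0 kcal/mol or under has its saddle points at a median of 25%, the other half at 28%: in this class the bonds have come less far at the saddle points of the more downhill steps; this step is of the less downhill half. Three classes, computed alike and ordered by their median reaction energies, each with that median and, behind it, the median of how far the bonds have come at its saddle points: this step's own class, 233 steps: -44.0 kcal/mol, 27%; 94 steps of the kind a six-electron ring closure of a dienylketene to a cyclohexa-2,4-dienone: -28.2 kcal/mol, 28%; 45 steps of the kind a loss of dihydrogen from a cyclohexa-1,4-diene to an arene: -3.4 kcal/mol, 47%. Eight of ten or more of the steps of this step's class keep within 4 points of its median; allow for as much on a next step of the class; less far the more downhill that next step is.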